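`[CH3:5][OH:1].COC(C/[CH:4]=[N:6]/C)OC`

Notes to self: methanol and imines, one series, five groups.

On the imine carbon C4 sit one hydrogen and a methylene group, and on the imine nitrogen N6 sits a methyl group. The partner is methanol, with C5 carrying O1. Drawn out for the dimethoxymethyl member, the reaction is `[CH3:5][OH:1].COC(C/[CH:4]=[N:6]/C)OC>>[CH2:5]=[O:1].COC(C[CH2:4][NH:6]C)OC`. So `CO` meets the imine `C/N=C/CC(OC)OC`, and the products are formaldehyde `C=O` and the amine `CNCCC(OC)OC`.

All five members carry the same labels on the reacting atoms, and the bookkeeping is identical. H5 moves from C5 to C4, and H1 moves from O1 to N6. H5-C4 forms, H1-N6 forms, H5-C5 breaks, O1-H1 breaks. C5-O1 rises to a double bond, and C4-N6 drops to a single bond. Methanol is the same molecule throughout, and the methyl group on N6 stays put as well.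

What varies is the group on the methylene next to C4, so it never touches a reacting atom directly. Going through the imines: the dimethoxymethyl member is `C/N=C/CC(OC)OC`, the tert-butyl member `C/N=C/CC(C)(C)C`, the benzyl member `C/N=C/CCc1ccccc1`, the isobutyl member `C/N=C/CCC(C)C` and the 1,3-dioxolan-2-yl member `C/N=C/CC1OCCO1`.

These sort into three kinds as drawn. Two groups put a carbon bearing two oxygens on that methylene: the dimethoxymethyl group has two separate methoxy arms, and the 1,3-dioxolan-2-yl group ties its two oxygens into a ring of five atoms. Two groups are plain saturated carbon. The tert-butyl group puts a carbon with three methyl groups right on the methylene, while the isobutyl group puts in a second methylene and branches at the carbon behind it. The benzyl group also puts in a second methylene, and that one carries a ring of six carbons.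

What would one guess from the drawings alone? One would expect small effects, with the group one saturated carbon away from C4. The forecaster reasoned that the oxygens of the two oxygen-bearing groups would pull electron density out of the chain and make C4 a slightly better acceptor. It argued that those oxygens could also reach toward the hydroxyl proton or toward N6. The forecaster thought that any such attractive contact at the transition state would lower the barrier directly. The flexible dimethoxymethyl group should place an oxygen where it helps at the least cost. The ring of the 1,3-dioxolan-2-yl group should hold its oxygens in fixed positions and gain a little less. The ring of the benzyl group was expected to accept a weak contact from methanol and give moderate help. The forecaster judged that the two plain alkyl groups would release electrons mildly and make C4 a slightly poorer acceptor. The tert-butyl group should get in the way where C4 pyramidalises and methanol approaches, while the isobutyl branch should interfere less.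

Now the energies, and the convention for them comes first. Unless something else is named, an energy here is an electronic energy at ωB97M-V/def2-TZVP on geometries from B3LYP-D3(BJ)/def2-SVP in the gas phase, and a barrier is counted from the separated molecules.

As for the barriers, the blind forecast that the barriers would rise in the order the dimethoxymethyl member, the 1,3-dioxolan-2-yl member, the benzyl member, the isobutyl member and the tert-butyl member stays open: the calculation does not settle it: in rising order of the barrier in electronic energy above the separated molecules at ωB97M-V/def2-TZVP//B3LYP-D3(BJ)/def2-SVP in the gas phase: the benzyl member, 28.8 kcal/mol, and the dimethoxymethyl member, 29.2 kcal/mol, and the 1,3-dioxolan-2-yl member, 29.3 kcal/mol, and the isobutyl member, 29.5 kcal/mol, and the tert-butyl member, 29.8 kcal/mol, about the same. For scale, note a range of 1.0 kcal/mol between the lowest and the highest value of the barrier in electronic energy above the separated molecules at ωB97M-V/def2-TZVP//B3LYP-D3(BJ)/def2-SVP in the gas phase in the series.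

What about the reaction energy of each member? Going through them in the order of the drawings, the calculation has a reaction energy of 0.6 kcal/mol in electronic energy between the separate, relaxed molecules of the two sides at ωB97M-V/def2-TZVP//B3LYP-D3(BJ)/def2-SVP in the gas phase for the dimethoxymethyl member. Next comes a reaction energy of 2.5 kcal/mol in electronic energy between the separate, relaxed molecules of the two sides at ωB97M-V/def2-TZVP//B3LYP-D3(BJ)/def2-SVP in the gas phase for the tert-butyl member. Then there is a reaction energy of 1.1 kcal/mol in electronic energy between the separate, relaxed molecules of the two sides at ωB97M-V/def2-TZVP//B3LYP-D3(BJ)/def2-SVP in the gas phase for the benzyl member. Alongside it stands a reaction energy of 1.5 kcal/mol in electronic energy between the separate, relaxed molecules of the two sides at ωB97M-V/def2-TZVP//B3LYP-D3(BJ)/def2-SVP in the gas phase for the isobutyl member. That leaves a reaction energy of 0.7 kcal/mol in electronic energy between the separate, relaxed molecules of the two sides at ωB97M-V/def2-TZVP//B3LYP-D3(BJ)/def2-SVP in the gas phase for the 1,3-dioxolan-2-yl member.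

On to the bonds themselves. By bond order is meant the Wiberg bond order in the IAO basis, by charge the IAO charge, at B3LYP-D3(BJ)/def2-SVP. Where on the path does the saddle point sit? The transition state is central in all five members.

And how far have the bonds come there? The four forming and breaking bonds have made 51% of their change in bond order on average at the transition state of the dimethoxymethyl member, and the four forming and breaking bonds have made 52% of their change in bond order on average at the transition state of the tert-butyl member. The four forming and breaking bonds have made 52% of their change in bond order on average at the transition state of the benzyl member, the four forming and breaking bonds have made 51% of their change in bond order on average at the transition state of the isobutyl member, and the four forming and breaking bonds have made 50% of their change in bond order on average at the transition state of the 1,3-dioxolan-2-yl member.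

How evenly do they change? The optimised structures have a synchronicity of 0.81 at the transition state of the dimethoxymethyl member, a synchronicity of 0.80 at the transition state of the tert-butyl member and a synchronicity of 0.79 at the transition state of the benzyl member. Beside these stand a synchronicity of 0.80 at the transition state of the isobutyl member and a synchronicity of 0.81 at the transition state of the 1,3-dioxolan-2-yl member.

Now the bonds against each other, taking one group as the example. H1-N6 is further along than H5-C4 at the transition state of the benzyl member, and at the transition state of the benzyl member, O1-H1 and H1-N6 are about equally far along. For the two bonds at H5, at the transition state of the benzyl member, H5-C5 and H5-C4 are about equally far along. A second group for comparison: O1-H1 is further along than H5-C5 at the transition state of the dimethoxymethyl member.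

Then the new bond at C4, one length per group. In the optimised structures there is H5-C4 measuring 1.53 Å at the transition state of the dimethoxymethyl member, H5-C4 measuring 1.53 Å at the transition state of the tert-butyl member and H5-C4 measuring 1.55 Å at the transition state of the benzyl member. The remaining two have H5-C4 measuring 1.53 Å at the transition state of the isobutyl member and H5-C4 measuring 1.53 Å at the transition state of the 1,3-dioxolan-2-yl member.

Then the charge on N6, the atom that takes up H1. The calculation has a charge of -0.29 e on N6 at the transition state of the dimethoxymethyl member, a charge of -0.28 e on N6 at the transition state of the tert-butyl member and a charge of -0.28 e on N6 at the transition state of the benzyl member. Beside them stand a charge of -0.29 e on N6 at the transition state of the isobutyl member and a charge of -0.29 e on N6 at the transition state of the 1,3-dioxolan-2-yl member.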